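`C[C:1](=O)[O:5]/[C:9](C)=[N:2]/c1cccc(Cl)c1`

In the structure as drawn, C9 carries a methyl group and is double-bonded to N2, and N2 carries a phenyl ring with a chlorine in the meta position. The third substituent on C9 is O5, and O5 bears an acetyl group whose carbonyl carbon is C1. The step as drawn runs: `C[C:1](=O)[O:5]/[C:9](C)=[N:2]/c1cccc(Cl)c1>>C[C:1](=O)[N:2](c1cccc(Cl)c1)[C:9](C)=[O:5]`. The step drawn here, read from left to right, is a Mumm rearrangement.

Read from the drawing, N2-C1 forms and O5-C1 breaks in this step. C9-O5 rises to a double bond, and C9-N2 drops to a single bond. The product carries two acetyl groups on N2, which also keeps its chlorinated ring.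

From these structures one would expect the step to run downhill. The forecaster reasoned that two acyl groups on one nitrogen should be more stable than one ester plus one imidate. It thought that the new carbonyl on C9 should gain the full strength of a carbon-oxygen double bond. The forecaster expected the chloroaryl ring to trim that gain by weakening the lone-pair donation of N2 and forcing the imide to twist. For the climb, the forecaster pictured one concerted event with N2 attacking C1 as O5-C1 breaks. It reasoned that the lone pair on N2 would have to reach C1 by closing a ring that runs through C9 and O5. The forecaster thought the electron-poor ring would weaken that lone pair further. It expected some help from the electrophilic acetyl carbon and from O5 becoming a carbonyl oxygen.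

For the height of the climb, barriers are counted from the reactant at its lowest located minimum; unless something else is named they are given in electronic energy, in the gas phase, at ωB97M-V/def2-TZVP//B3LYP-D3(BJ)/def2-SVP. The calculation arrives at a barrier in electronic energy above the reactant at its lowest located minimum at ωB97M-V/def2-TZVP//B3LYP-D3(BJ)/def2-SVP in the gas phase that comes to 20.4 kcal/mol. The blind forecast of 31.0 kcal/mol for the barrier in electronic energy above the reactant at its lowest located minimum at ωB97M-V/def2-TZVP//B3LYP-D3(BJ)/def2-SVP in the gas phase came out 10.6 kcal/mol too high. A second starting point enters with a barrier in electronic energy above the minimum at the reactant end of the path at ωB97M-V/def2-TZVP//B3LYP-D3(BJ)/def2-SVP in the gas phase that comes to 18.5 kcal/mol.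

The choice of level enters next. The barrier in electronic energy above the reactant at its lowest located minimum in the gas phase, always with the saddle point and the minima on both sides as optimised at B3LYP-D3(BJ)/def2-SVP, comes to 17.7 kcal/mol at B3LYP-D3(BJ)/def2-SVP, 18.9 kcal/mol at B3LYP/6-31G(d), 20.1 kcal/mol at ωB97X-D/def2-SVP, 20.2 kcal/mol at ωB97X-D/def2-TZVP and 20.4 kcal/mol at ωB97M-V/def2-TZVP. The shift against the geometry's own level can be stated for three of these. In one comparison, set against B3LYP-D3(BJ)/def2-SVP, B3LYP/6-31G(d)//B3LYP-D3(BJ)/def2-SVP raises the barrier, counted from the reactant at its lowest located minimum, by 1.2 kcal/mol, both in electronic energy in the gas phase. In another, set against B3LYP-D3(BJ)/def2-SVP, ωB97X-D/def2-SVP//B3LYP-D3(BJ)/def2-SVP raises the barrier, counted from the reactant at its lowest located minimum, by 2.4 kcal/mol, both in electronic energy in the gas phase. In a third, set against B3LYP-D3(BJ)/def2-SVP, ωB97X-D/def2-TZVP//B3LYP-D3(BJ)/def2-SVP raises the barrier, counted from the reactant at its lowest located minimum, by 2.5 kcal/mol, both in electronic energy in the gas phase.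

The step ends with a reaction energy of -13.4 kcal/mol in electronic energy between the minima at the two ends of the path at ωB97M-V/def2-TZVP//B3LYP-D3(BJ)/def2-SVP in the gas phase. The geometry's own level has a reaction energy of -14.8 kcal/mol in electronic energy between the minima at the two ends of the path at B3LYP-D3(BJ)/def2-SVP in the gas phase. The two sides apart show a reaction energy of -11.4 kcal/mol in electronic energy between the separate, relaxed molecules of the two sides at ωB97M-V/def2-TZVP//B3LYP-D3(BJ)/def2-SVP in the gas phase. The blind forecast of -16.0 kcal/mol for the reaction energy in electronic energy between the separate, relaxed molecules of the two sides at ωB97M-V/def2-TZVP//B3LYP-D3(BJ)/def2-SVP in the gas phase came out 4.6 kcal/mol too low.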